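`CO[C@@H:1]([CH:4]=[CH2:8])[O:2][C:5](N(C)C)=[CH2:3]`

Ring to keep in view, six atoms, in this order round: C1, O2, C5, C3, C8, C4, in `CO[C@@H:1]([CH:4]=[CH2:8])[O:2][C:5](N(C)C)=[CH2:3]>>CO/[CH:1]=[CH:4]/[CH2:8][CH2:3][C:5](N(C)C)=[O:2]`. The reactant is an open chain, with no ring drawn anywhere. O2 is an ether oxygen between C1 and C5. C1 is a stereocentre carrying a hydrogen, a methoxy group and the vinyl group made of C4 and C8, with C8 as its methylene end. C5 carries a dimethylamino group and a double bond to C3, another methylene end. In the one step drawn, C3-C8 forms, a new carbon-carbon bond between the two methylene ends, and O2-C1 breaks. C5-O2 rises to a double bond and C3-C5 drops to a single bond, which leaves C5 as the carbonyl carbon of a dimethylamide. C1-C4 rises to a double bond and C4-C8 drops to a single bond. C1, a stereocentre in the reactant, now bears the methoxy group and one hydrogen on a doubly bonded carbon, and this double bond is drawn in the (E) form.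

We have computed 41 reactions of this reaction's class ourselves and counted them into a card (a summary in numbers, counted over reactions of one class); as drawn, each of them is a Claisen-type [3,3]-sigmatropic rearrangement of an allyl vinyl or allyl aryl ether, sulfide or amine; they all start from an allyl vinyl ether with a group on its oxygen-bearing allyl carbon and a methoxy or dimethylamino group on its oxygen-bearing vinyl carbon; of each the card counts the path that passes through a chair-shaped saddle point and forms the new stereogenic double bond in the (E) form. Measured from the minimum at the reactant end of the path, every barrier here is an electronic energy at ωB97M-V/def2-TZVP//B3LYP-D3(BJ)/def2-SVP in the gas phase. On the card the middle eight tenths of the barriers run from 18.9 kcal/mol to 23.7 kcal/mol, around a median of 20.5 kcal/mol. The card checks itself: one member is left out and estimated by the median of the rest, and so each in turn; the mean miss is 1.6 kcal/mol, and 68% of the members are met within two kcal/mol. For this reaction the estimate, the median of the other members, is 20.5 kcal/mol. The barrier that the calculation finds for this reaction is 20.8 kcal/mol. Among the card's barriers this one lies inside the span that holds eight of ten. 0.3 kcal/mol too low: so the estimate came out, a miss smaller than the card's mean error of 1.6 kcal/mol. At the saddle point, the card has C3-C8 between 2.41 Å and 2.64 Å in eight of ten reactions and estimates 2.53 Å; calculated: 2.55 Å; the card has O2-C1 between 1.83 Å and 1.89 Å in eight of ten reactions and estimates 1.87 Å; calculated: 1.92 Å.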